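`C[N+:6]([B-:2](F)(F)[CH2:8][C:3](c1ccc(Cl)cc1)=[CH2:7])=[CH2:9]>>C[N:6]([B:2](F)F)[CH2:9][CH2:7][C:3](c1ccc(Cl)cc1)=[CH2:8]`

`C[N+:6]([B-:2](F)(F)[CH2:8][C:3](c1c(F)c(F)c(F)c(F)c1F)=[CH2:7])=[CH2:9]>>C[N:6]([B:2](F)F)[CH2:9][CH2:7][C:3](c1c(F)c(F)c(F)c(F)c1F)=[CH2:8]`

One class holds both reactions shown: taken from left to right as drawn, either one is a transfer of the allyl group from boron to the imine carbon within the adduct of an allylborane with an imine, over a ring of six, giving an aminoborane.

Both members start from the same frame, and I read the two as one. On the left-hand side, nitrogen N6 carries a methyl group, boron B2, and a methylene end, C9, joined to it by a double bond. N6 bears a formal plus charge and B2 a formal minus charge. B2 also holds two fluorines and the allyl chain: methylene C8, then C3, then the terminal methylene C7, with a double bond between C3 and C7.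

On the right-hand side, neither member has a formal charge. The chain now runs from N6 through C9 and C7 to C3, and C8 is a terminal methylene on C3. B2 keeps its two fluorines and has N6 as its remaining partner.

C7-C9 is the new bond, and C8-B2 breaks. C7-C3 drops to a single bond, C3-C8 rises to a double bond, and N6-C9 drops to a single bond.

The one group that changes is the aryl ring on C3. In the 4-chlorophenyl member it carries one chlorine, para to C3; in the pentafluorophenyl member, fluorine stands on all five free ring carbons. On both sides the ring is bonded directly to C3, an atom whose bonds change, and the halogens sit further off, on the ring's own carbons.

The reaction energies compared come from the single level B3LYP-D3(BJ)/def2-SVP, for the gas phase; either member's reaction energy is a difference between the reactant and the product, each at its lowest located minimum: right-hand side less left-hand side; two reaction energies within 1.0 kcal/mol of each other are too close to call; otherwise the more negative one is named as the lower; neither kind of energy has structures of its own: structures and harmonic frequencies are those of B3LYP-D3(BJ)/def2-SVP; the conditions behind a free energy are an ideal gas at 1 atm for each molecule, and 298.15 K.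

The 4-chlorophenyl member's reaction energy in electronic energy amounts to -24.4 kcal/mol, the pentafluorophenyl member's to -23.8 kcal/mol: a difference of 0.6 kcal/mol, too close to call.

In free energy the 4-chlorophenyl member shows a reaction energy of -22.7 kcal/mol, the pentafluorophenyl member one of -21.6 kcal/mol, so that the 4-chlorophenyl member lies 1.1 kcal/mol lower.

On paper, the pentafluorophenyl member's reaction forwards and the 4-chlorophenyl member's backwards add up to an exchange, whose energy is the pentafluorophenyl member's reaction energy less the 4-chlorophenyl member's.

From electronic energy to free energy, +1.7 kcal/mol is the shift of the 4-chlorophenyl member's reaction energy and +2.2 kcal/mol that of the pentafluorophenyl member's: the difference goes from +0.6 kcal/mol to +1.1 kcal/mol, a change of 0.5 kcal/mol.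

For 182 counted pairs from 134 reactions of the class, one reaction energy shifts by 1.7 kcal/mol and a pair's difference by 0.5 kcal/mol (median sizes); in eight pairs out of ten the difference changes by 0.9 kcal/mol at most; a lower member is named in electronic energy in 102 pairs; in free energy that member stays lower in 87, gives way in none, and the call is too close in 15; this pair is one of the pairs counted for the class.

For a pair of the class that was not counted, the difference in free energy can be put equal to the one in electronic energy, a rule that is off by 0.9 kcal/mol or less eight times out of ten; of the 102 ranked pairs the ranking survives in 87; a difference changes by 0.5 kcal/mol in the median, a reaction energy on its own shifts by 1.7 kcal/mol: at least twice as much; whether the harmonic treatment is right in itself, these counts do not say.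

In this pair the difference changes by 0.5 kcal/mol, within the rule's 0.9 kcal/mol; no ranking can be given in electronic energy; in free energy the 4-chlorophenyl member is the lower.

How often such an estimate holds was counted on some computed cases of the class; for further cases it may hold less often.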